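The question is which bonds change in the step below and what barrier it has. As drawn in `C/[N+:1]([CH2-:3])=[CH:4]/[C:2](C)=O.CO[C:7](C)=[CH2:9]>>CO[C@@:7]1(C)[CH2:3][N:1](C)[C@@H:4]([C:2](C)=O)[CH2:9]1`, an acetyl group sits on C4 and a methyl group on N1, while a methoxy group and a methyl group share C7. The step drawn here, read from left to right, is a 1,3-dipolar cycloaddition of an azomethine ylide to an alkene.

The ylide `[CH2-:3]/[N+:1](C)=[CH:4]\[C:2](C)=O` has its formal positive charge on N1 and its formal negative charge on the methylene end C3. N1 is joined to C4 by a double bond, and C4 carries one hydrogen beside the acetyl carbon C2. The alkene `[CH2:9]=[C:7](C)OC` has its double bond between C7 and the unsubstituted methylene end C9. Two bonds join the molecules: C4-C9 forms and C3-C7 forms. C9-C7 drops to a single bond. The nitrogen at C4 is singly bonded to that carbon in the drawn product, and the formal charges on N1 and C3 are gone. The product `CO[C@:7]1(C)[CH2:9][C@H:4]([C:2](C)=O)[N:1](C)[CH2:3]1` is a five-membered ring of N1, C3, C7, C9 and C4, with stereocentres at C4 and C7.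

Every barrier is taken from the separated molecules; one level serves throughout, B3LYP-D3(BJ)/def2-SVP, and the energies are electronic; no structure was relaxed in a solvent model: each such model acts on the gas-phase geometries as they are. For this step a barrier of 7.7 kcal/mol in the gas phase stands beside one of 9.5 kcal/mol in a conductor-like polarizable continuum model of toluene, a shift of +1.8 kcal/mol with the change of medium. Looking at all 168 counted steps of this class, the same change of medium shifts the barrier by +1.3 kcal/mol in the median, and by +0.9 kcal/mol to +1.9 kcal/mol in eight of ten; this step, itself counted, lies within that span. As for a further step of this class, add 1.3 kcal/mol to its barrier in the gas phase to estimate the one in the conductor-like model of toluene, the margin being 0.6 kcal/mol, the farthest that the span runs from its median; such a margin leaves the continuum model's own error aside. Carried out on this step, the rule gives 7.7 kcal/mol plus 1.3 kcal/mol, that is 9.0 kcal/mol, while the conductor-like model of toluene gives 9.5 kcal/mol; the gap, 0.5 kcal/mol, lies inside the margin; had nothing been added, 1.8 kcal/mol would lie between the two.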